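In `C=[C:6]=[O:2].C[C:3](C)=[C:8]=O>>C=[C:6]1[O:2][C:8](=O)[C:3]1(C)C`, two methyl groups sit on C3, the neighbour of C8, and C8 carries a terminal oxygen; in the other molecule, C6 stands between a methylene end and O2. The step drawn here, read from left to right, is a [2+2] cycloaddition of two ketenes to a 4-alkylidene beta-lactone (the diketene type). The product has a four-membered ring with an exocyclic methylene group and a ring carbonyl group. C3-C6 and C8-O2 form, and C3-C8 and C6-O2 each drop to a single bond.

The forecaster reasoned that the perpendicular pi systems of a ketene would let one partner approach in the plane of the other. Such an approach should make the step far easier than a thermal cycloaddition of ordinary alkenes. The forecaster expected the two methyl groups to raise the electron density at C3 and to lower the barrier somewhat. Against that, the methyl groups would have to rotate as C3 became quaternary in a small ring. The forecaster expected these effects to partly offset each other in the barrier. The forecaster reasoned that turning two pi bonds into two sigma bonds should be strongly favourable. The small ring should take back part of that gain, and the exocyclic double bond should be less stabilized than the ketene it replaces. The pair of methyl groups should help ring closure slightly. The forecaster expected the step to be clearly downhill overall.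

Now the energies. Unless something else is named, an energy here is an electronic energy at ωB97M-V/def2-TZVP on geometries from B3LYP-D3(BJ)/def2-SVP in the gas phase, and a barrier is counted from the separated molecules. For the saddle point of this step the calculation gives an 18.2 kcal/mol barrier in electronic energy above the separated molecules at ωB97M-V/def2-TZVP//B3LYP-D3(BJ)/def2-SVP in the gas phase. The blind forecast of 26.0 kcal/mol for the barrier in electronic energy above the separated molecules at ωB97M-V/def2-TZVP//B3LYP-D3(BJ)/def2-SVP in the gas phase was 7.8 kcal/mol too high. The step as a whole comes with a reaction energy of -31.4 kcal/mol in electronic energy between the separate, relaxed molecules of the two sides at ωB97M-V/def2-TZVP//B3LYP-D3(BJ)/def2-SVP in the gas phase. On that quantity, the blind forecast of -23.0 kcal/mol for the reaction energy in electronic energy between the separate, relaxed molecules of the two sides at ωB97M-V/def2-TZVP//B3LYP-D3(BJ)/def2-SVP in the gas phase was 8.4 kcal/mol too high.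

One and the same saddle point can be quoted with several numbers. Keeping the structures of the saddle point and of the minima on both sides as B3LYP-D3(BJ)/def2-SVP gave them, the barrier in electronic energy above the separated molecules in the gas phase is 17.8 kcal/mol at B3LYP-D3(BJ)/def2-SVP, 19.7 kcal/mol at B3LYP-D3(BJ)/def2-TZVP, 18.1 kcal/mol at M06-2X/6-311+G(d,p), 15.6 kcal/mol at PBE0-D3(BJ)/def2-TZVP and 18.2 kcal/mol at ωB97M-V/def2-TZVP. Taken one at a time, going from B3LYP-D3(BJ)/def2-SVP to B3LYP-D3(BJ)/def2-TZVP//B3LYP-D3(BJ)/def2-SVP, in electronic energy in the gas phase, raises the barrier, counted from the separated molecules, by 1.9 kcal/mol. Likewise, going from B3LYP-D3(BJ)/def2-SVP to PBE0-D3(BJ)/def2-TZVP//B3LYP-D3(BJ)/def2-SVP, in electronic energy in the gas phase, lowers the barrier, counted from the separated molecules, by 2.2 kcal/mol. Finally, going from B3LYP-D3(BJ)/def2-SVP to M06-2X/6-311+G(d,p)//B3LYP-D3(BJ)/def2-SVP, in electronic energy in the gas phase, moves the barrier, counted from the separated molecules, by 0.4 kcal/mol, which counts as about the same.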